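`C[C:9](=[CH2:6])/[CH:3]=[CH:7]/Cl.NC(=O)[CH:8]=[CH2:2]`

Two carbon-carbon bonds have to be made in this step, C6-C8 and C7-C2, and none is broken outright. The reaction is `C[C:9](=[CH2:6])/[CH:3]=[CH:7]/Cl.NC(=O)[CH:8]=[CH2:2]>>C[C:9]1=[CH:3][C@H:7](Cl)[CH2:2][C@H:8](C(N)=O)[CH2:6]1`. In the diene `C[C:9](=[CH2:6])/[CH:3]=[CH:7]/Cl` the methylene carbon C6 is doubly bonded to C9, which bears a methyl group, and C3 is doubly bonded to C7, which bears the chlorine. In the acrylamide `NC(=O)[CH:8]=[CH2:2]` the carbon C8 carries the amide group and C2 is the unsubstituted methylene end. As the new bonds close, C6-C9 drops to a single bond, C3-C7 drops to a single bond and C8-C2 drops to a single bond, while C9-C3 rises to a double bond. The product `C[C:9]1=[CH:3][C@H:7](Cl)[CH2:2][C@H:8](C(N)=O)[CH2:6]1` is a cyclohexene with chlorine and the amide group on two ring carbons that both adjoin C2.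

At the saddle point the reacting atoms form a ring of six atoms, with the diene s-cis and the approach endo. The saddle point and the minima on both sides of it were optimised at B3LYP-D3(BJ)/def2-SVP in the gas phase; every other level discussed below is a single point on those structures. What this case can show is limited to one matter. How far does the barrier of this one step differ when the energy is evaluated at another level? In which direction does each change of level act, and by how much? What does each level give for the energy of reaction?

A convention is needed at this point: unless something else is named, an energy here is an electronic energy at B3LYP-D3(BJ)/def2-SVP in the gas phase, and a barrier is counted from the separated molecules.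

The shifts are taken with the geometry's own level as the point of reference, one level after another. With the other small basis set, set against B3LYP-D3(BJ)/def2-SVP, B3LYP-D3(BJ)/6-31G(d)//B3LYP-D3(BJ)/def2-SVP moves the barrier, counted from the separated molecules, by 0.2 kcal/mol, which counts as about the same, both in electronic energy in the gas phase. Turning to the next pair of levels, set against B3LYP-D3(BJ)/def2-SVP, M06-2X/6-31G(d)//B3LYP-D3(BJ)/def2-SVP raises the barrier, counted from the separated molecules, by 2.8 kcal/mol, both in electronic energy in the gas phase. On the triple-zeta side of that pair, set against B3LYP-D3(BJ)/def2-SVP, M06-2X/def2-TZVP//B3LYP-D3(BJ)/def2-SVP raises the barrier, counted from the separated molecules, by 6.6 kcal/mol, both in electronic energy in the gas phase. For the last pair, set against B3LYP-D3(BJ)/def2-SVP, ωB97X-D/6-311+G(d,p)//B3LYP-D3(BJ)/def2-SVP raises the barrier, counted from the separated molecules, by 7.1 kcal/mol, both in electronic energy in the gas phase. Finally, set against B3LYP-D3(BJ)/def2-SVP, ωB97X-D/def2-TZVP//B3LYP-D3(BJ)/def2-SVP raises the barrier, counted from the separated molecules, by 9.0 kcal/mol, both in electronic energy in the gas phase.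

The reaction energies are given in the same order of levels. The calculation starts from a reaction energy of -48.5 kcal/mol in electronic energy between the separate, relaxed molecules of the two sides at B3LYP-D3(BJ)/def2-SVP in the gas phase. Beside it stands a reaction energy of -48.0 kcal/mol in electronic energy between the separate, relaxed molecules of the two sides at B3LYP-D3(BJ)/6-31G(d)//B3LYP-D3(BJ)/def2-SVP in the gas phase. The next pair of levels yields a reaction energy of -52.3 kcal/mol in electronic energy between the separate, relaxed molecules of the two sides at M06-2X/6-31G(d)//B3LYP-D3(BJ)/def2-SVP in the gas phase and a reaction energy of -45.2 kcal/mol in electronic energy between the separate, relaxed molecules of the two sides at M06-2X/def2-TZVP//B3LYP-D3(BJ)/def2-SVP in the gas phase. The last pair yields a reaction energy of -49.3 kcal/mol in electronic energy between the separate, relaxed molecules of the two sides at ωB97X-D/6-311+G(d,p)//B3LYP-D3(BJ)/def2-SVP in the gas phase and a reaction energy of -46.4 kcal/mol in electronic energy between the separate, relaxed molecules of the two sides at ωB97X-D/def2-TZVP//B3LYP-D3(BJ)/def2-SVP in the gas phase.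

There remain the barriers themselves, which any quotation of this step has to attach to a named level. In the computed series, the barrier in electronic energy above the separated molecules in the gas phase, always with the saddle point and the minima on both sides as optimised at B3LYP-D3(BJ)/def2-SVP, comes to 10.5 kcal/mol at B3LYP-D3(BJ)/def2-SVP, 10.7 kcal/mol at B3LYP-D3(BJ)/6-31G(d), 13.3 kcal/mol at M06-2X/6-31G(d), 17.1 kcal/mol at M06-2X/def2-TZVP, 17.6 kcal/mol at ωB97X-D/6-311+G(d,p) and 19.5 kcal/mol at ωB97X-D/def2-TZVP.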